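The bonds to be made and broken carry their atom labels in the step `O=C1CC[N+:9](=[CH2:8])[N-:5]1.CC(C)[C:3]#[CH:6]>>CC(C)[C:3]1=[CH:6][CH2:8][N:9]2CCC(=O)[N:5]21`. The step drawn here, read from left to right, is a 1,3-dipolar cycloaddition of an azomethine imine to an alkyne. The left side holds two molecules. One, `[CH2:8]=[N+:9]1CCC(=O)[N-:5]1`, is a five-membered ring of a carbonyl carbon, two methylene carbons and the bonded nitrogens N5 and N9. N9 bears the formal positive charge and a double bond to the exocyclic methylene carbon C8; N5 bears the formal negative charge and is attached to the carbonyl carbon. The other, `[CH:6]#[C:3]C(C)C`, is a terminal alkyne: C6 carries one hydrogen, and C3 carries an isopropyl group. On the product side stands one neutral molecule, `CC(C)[C:3]1=[CH:6][CH2:8][N:9]2CCC(=O)[N:5]12`, a bicycle of two five-membered rings that share N5 and N9. Two bonds form, C8-C6 and N5-C3, and these close the new ring of C3, C6, C8, N9 and N5. None is broken outright. C8-N9 drops to a single bond, which leaves C8 a methylene carbon between N9 and C6. C6-C3, a triple bond on the left, is a double bond in the product. Electronic energies in the gas phase are used throughout; both levels are run on one set of geometries, from B3LYP-D3(BJ)/def2-SVP; a reaction energy is the difference between the separate, relaxed molecules of the two sides. This step's reaction energy is -63.1 kcal/mol at B3LYP-D3(BJ)/def2-SVP and -53.0 kcal/mol at B3LYP-D3(BJ)/def2-TZVP: a shift of +10.1 kcal/mol. Over 448 counted steps of this class, the median shift is +9.2 kcal/mol and eight of ten fall between +8.2 kcal/mol and +10.2 kcal/mol; this step, one of those counted, lies inside that span. On a further step of the class, the estimate of the reaction energy at B3LYP-D3(BJ)/def2-TZVP is the value at B3LYP-D3(BJ)/def2-SVP plus 9.2 kcal/mol; 1.0 kcal/mol is the margin, that span's farthest reach from its median; what the margin covers is the shift's spread among the counted steps, not the error of either level. For this step the rule yields -63.1 kcal/mol plus 9.2 kcal/mol, that is -53.9 kcal/mol, where B3LYP-D3(BJ)/def2-TZVP gives -53.0 kcal/mol, 0.9 kcal/mol away, inside the margin; taken over unchanged, the value at B3LYP-D3(BJ)/def2-SVP would lie 10.1 kcal/mol from the one at B3LYP-D3(BJ)/def2-TZVP.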